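What can be read off the drawings before any number is asked for? In the amino member the reactant is `C/[C:7](N)=[C:6](/N)[C:8](=O)[CH3:5]` and the product `C[C:7](N)([C:6](N)=[C:8]=O)[CH3:5]`; in the methyl member they are `C/[C:6]([C:8](=O)[CH3:5])=[C:7](/C)N` and `C[C:6](=[C:8]=O)[C:7](C)(N)[CH3:5]`. In both reactants the methyl carbon C5 is bonded to the acetyl carbon C8. In both products it is bonded to C7. C5-C8 breaks and C5-C7 forms. C6 stands between C7 and C8, and with C5 these atoms make a ring of four at the saddle point. C6-C7 drops to a single bond, and C6-C8 rises to a double bond. C7 bears a methyl group and an amino group in both members. The one change sits on C6, an atom next to both carbons that exchange C5: an amino group in one member, a methyl group in the other.

What would one make of that change without a calculation? The forecaster reasoned that a nitrogen lone pair on C6 would push density into a carbon that is becoming part of a cumulated double bond. It expected this to make the emerging ketene and the transition state less stable than with a methyl group. The forecaster thought that the amino group would stabilise the reactant as part of a conjugated diamino-enone. The methyl group was expected to be nearly neutral electronically. The gap should be moderate, the forecaster argued, because C7 is unchanged and the group on C6 would act only through the adjacent developing double bond.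

What has to be fixed before an energy can be named? The convention: what follows is electronic energy at B3LYP-D3/TZVP in the gas phase wherever nothing else is named, with each barrier counted from the reactant as the data set optimised it on its own. The energies are the RGD1 data set's own, at B3LYP-D3/TZVP; the set assigned each saddle point to its reaction with a trained classifier and reports no path followed from any of them at a DFT level; bond orders and charges are ours, at B3LYP-D3(BJ)/def2-SVP on the data set's geometries.

Which member has which barrier? On that question, the blind forecast that the methyl member would have the lower barrier holds: the barrier in electronic energy at B3LYP-D3/TZVP in the gas phase (above the reactant as the data set optimised it on its own) for the amino member, 71.4 kcal/mol, is higher than that for the methyl member, 69.8 kcal/mol. From one member to the other, the barrier in electronic energy at B3LYP-D3/TZVP in the gas phase (above the reactant as the data set optimised it on its own) of the amino member lies 1.6 kcal/mol above that of the methyl member. On the size of the gap: the blind forecast of 3.0 kcal/mol for the gap by which the methyl member would lie below the other, both barriers taken in electronic energy at B3LYP-D3/TZVP in the gas phase (above the reactant as the data set optimised it on its own), came out 1.4 kcal/mol too large, which counts as a hit.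

Where does the step come out in energy? The calculation gives this comparison: the reaction energy in electronic energy at B3LYP-D3/TZVP in the gas phase (between the molecules of the two sides, each as the data set optimised it on its own) for the amino member, 23.1 kcal/mol, is higher than that for the methyl member, 16.5 kcal/mol.

What does each saddle point look like? On its position, the transition state is central in both members. C8 is bonded to C6, where the group varies. The bond to ask about next is C5-C8, and the calculation finds that C5-C8 at the transition state of the amino member, 2.05 Å, is longer than that bond at the transition state of the methyl member, 2.01 Å. Within the amino member, C5-C7 at the transition state of the amino member, 2.21 Å, is longer than C5-C8, 2.05 Å. Within the methyl member, C5-C8 at the transition state of the methyl member, 2.01 Å, is shorter than C5-C7, 2.24 Å.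

What do the charges mean here? For them, bond orders are Wiberg bond orders in the IAO basis and charges are IAO charges, at B3LYP-D3(BJ)/def2-SVP on the data set's geometries. On the carbon that receives C5, the charge on C7 at the transition state of the methyl member, 0.28 e, is more positive than that at the transition state of the amino member, 0.25 e. On the carbon that gives it up, the calculation puts 0.34 e on C8 at the transition state of the amino member and 0.36 e on C8 at the transition state of the methyl member. For the remaining quantities, the two members are about the same in the C5-C7 distance and the charge on C5, all at the transition state.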